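When this furan adds across this carbonyl group, which name goes with the lower barrier, endo or exo?

I start with the partners. The furan is `C[c:9]1o[c:4](C)[cH:2][cH:1]1`. The aldehyde is `c1coc([CH:6]=[O:3])n1`. I read the labels with care. C9 and C4 are the two ring carbons beside the furan oxygen, and each carries a methyl group. C1 and C2 are the two ring carbons between them, with C1 on C9 and C2 on C4. C6 is the aldehyde carbon. It sits on the oxazole ring, at the ring carbon between oxygen and nitrogen. O3 is the aldehyde oxygen.

Now the bonds. Two bonds form: C9-C6 and C4-O3. C6-O3 drops to a single bond. C9-C1 and C2-C4 drop to single bonds as well. C1-C2 rises to a double bond. The furan oxygen stays bridged between C9 and C4. The methyl groups stay where they are. No bond of the oxazole ring is drawn to change, and that ring stays on C6. The new ring runs through C9, C1, C2, C4, O3 and C6.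

I write down the two ends of the fork. The exo path leads to `C[C@]12C=C[C@](C)(O1)[C@H](c1ncco1)O2`. The endo path leads to `C[C@@]12C=C[C@@](C)(O1)[C@H](c1ncco1)O2`. I compare the connections atom by atom, and they are the same. The two products differ in their arrangement in space. So the fork lies in the name alone, and the bonds give me nothing to choose by.

That leaves three open questions. How long are the new bonds at each transition state? How high is each barrier? How do the two reaction energies compare?

I take the endo path. The reacting atoms form a ring of six atoms at its transition state. The optimised structure has C9-C6 at 1.89 Å and C4-O3 at 1.95 Å at the endo transition state. I move to the exo path, which also has a ring of six reacting atoms. Its saddle point has C9-C6 at 1.93 Å and C4-O3 at 1.93 Å at the exo transition state.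

Now the energies, and I fix the convention. The level is ωB97M-V/def2-TZVP//B3LYP-D3(BJ)/def2-SVP in the gas phase, the energies are given in electronic energy and a barrier is counted from the separated molecules, unless something else is named. Both barriers start from the same pair of separated molecules, so I can set them side by side. In the calculation, going from the endo path to the exo path raises the barrier in electronic energy above the separated molecules at ωB97M-V/def2-TZVP//B3LYP-D3(BJ)/def2-SVP in the gas phase by 1.1 kcal/mol, from 16.4 kcal/mol to 17.5 kcal/mol. On the fork itself, the endo path is favoured over the exo path, of the paths computed.

Next I ask what separates the two transition states. I begin with the carbon-carbon bond. C9-C6 at the exo transition state, 1.93 Å, is longer than that bond at the endo transition state, 1.89 Å. The carbon-oxygen bond and the progress of both new bonds come next, and for those I need a measure. Here, by bond order is meant the Wiberg bond order in the IAO basis, at B3LYP-D3(BJ)/def2-SVP. Set next to each other, the two paths are about the same in the C4-O3 distance, the share of its change in bond order that C9-C6 has made and the share of its change in bond order that C4-O3 has made, all at the transition state. Where does each transition state stand along its path? The transition state is central in both paths.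

I turn to the far side of the barriers, the two products. The reaction energy in electronic energy between the separate, relaxed molecules of the two sides at ωB97M-V/def2-TZVP//B3LYP-D3(BJ)/def2-SVP in the gas phase on the endo path, -2.8 kcal/mol, and that on the exo path, -3.0 kcal/mol, are about the same.

One pair of barrier values remains, from the method used for the geometries. The barrier in electronic energy above the separated molecules at B3LYP-D3(BJ)/def2-SVP in the gas phase on the endo path, 16.7 kcal/mol, is lower than that on the exo path, 17.8 kcal/mol.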